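`CCOC(=O)[C:2]1=[C:9](Cl)[C:1](=O)[C:4](=[O:5])[N:7]1C`

Two bonds have to break, N7-C4 and C4-C1, in `CCOC(=O)[C:2]1=[C:9](Cl)[C:1](=O)[C:4](=[O:5])[N:7]1C>>CCOC(=O)/[C:2]([C:9](Cl)=[C:1]=O)=[N:7]\C.[C-:4]#[O+:5]`. No bond between atoms still apart has to be made. The reactant carries a five-membered ring. C4 leaves that ring with O5 as carbon monoxide, and the ring opens. In the remaining chain, N7-C2 rises to a double bond, C1-C9 rises to a double bond and C9-C2 drops to a single bond; in the carbon monoxide, C4-O5 rises to a triple bond.

As drawn, from left to right, this step is a loss of carbon monoxide from a pyrrole-2,3-dione to an imidoylketene.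

What is open is the height of the saddle point on the way there. How high does it stand? Does the figure move with the kind of energy? Does it move with the level of theory? And where does the step end?

How high, then? Unless the sentence names something else, read every energy as electronic energy at ωB97M-V/def2-TZVP on geometries from B3LYP-D3(BJ)/def2-SVP in the gas phase and every barrier as measured from the reactant at its lowest located minimum. On that convention the step has a barrier of 45.8 kcal/mol above the reactant at its lowest located minimum, in electronic energy at ωB97M-V/def2-TZVP//B3LYP-D3(BJ)/def2-SVP in the gas phase.

Now the kind of energy, starting from that bare electronic value and taking one term at a time. Zero-point energy is the next term, and with it the calculation shows a barrier of 41.9 kcal/mol above the reactant at its lowest located minimum, in electronic energy with zero-point energy at ωB97M-V/def2-TZVP//B3LYP-D3(BJ)/def2-SVP in the gas phase. In enthalpy the step has a barrier of 43.0 kcal/mol above the reactant at its lowest located minimum, in enthalpy at ωB97M-V/def2-TZVP//B3LYP-D3(BJ)/def2-SVP in the gas phase. Free energy comes next, and there the saddle point stands at a barrier of 39.5 kcal/mol above the reactant at its lowest located minimum, in free energy (harmonic, 1 atm) at ωB97M-V/def2-TZVP//B3LYP-D3(BJ)/def2-SVP in the gas phase. The treatment of low modes after Grimme gives each vibration an entropy between that of a harmonic oscillator and that of a free rotor, closer to the rotor the softer the vibration, while zero-point energy and enthalpy stay harmonic. With that treatment the step has a barrier of 40.5 kcal/mol above the reactant at its lowest located minimum, in free energy (low modes after Grimme, 1 atm) at ωB97M-V/def2-TZVP//B3LYP-D3(BJ)/def2-SVP in the gas phase. The standard state is the last term to change: the harmonic free energy gives a barrier of 39.5 kcal/mol above the reactant at its lowest located minimum, in free energy (harmonic, 1 M) at ωB97M-V/def2-TZVP//B3LYP-D3(BJ)/def2-SVP in the gas phase. The treatment after Grimme gives a barrier of 40.5 kcal/mol above the reactant at its lowest located minimum, in free energy (low modes after Grimme, 1 M) at ωB97M-V/def2-TZVP//B3LYP-D3(BJ)/def2-SVP in the gas phase.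

Then the level of theory, with the geometries held as they are. Across the four levels, the barrier in electronic energy above the reactant at its lowest located minimum in the gas phase, always with the saddle point and the minima on both sides as optimised at B3LYP-D3(BJ)/def2-SVP, comes to 49.5 kcal/mol at B3LYP-D3(BJ)/def2-SVP, 52.6 kcal/mol at PBE0-D3(BJ)/def2-TZVP, 49.6 kcal/mol at ωB97X-D/6-311+G(d,p) and 45.8 kcal/mol at ωB97M-V/def2-TZVP. Against the level that produced the geometries, from B3LYP-D3(BJ)/def2-SVP to PBE0-D3(BJ)/def2-TZVP//B3LYP-D3(BJ)/def2-SVP the barrier, counted from the reactant at its lowest located minimum, rises by 3.1 kcal/mol; both barriers are in electronic energy in the gas phase. Beside it, from B3LYP-D3(BJ)/def2-SVP to ωB97X-D/6-311+G(d,p)//B3LYP-D3(BJ)/def2-SVP the barrier, counted from the reactant at its lowest located minimum, moves by 0.1 kcal/mol: the two values count as about the same; both barriers are in electronic energy in the gas phase.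

Where does the step lead? The path ends with a 32.5 kcal/mol reaction energy between the minima at the two ends of the path, in electronic energy at ωB97M-V/def2-TZVP//B3LYP-D3(BJ)/def2-SVP in the gas phase. The same path shows a 41.8 kcal/mol reaction energy between the minima at the two ends of the path, in electronic energy at B3LYP-D3(BJ)/def2-SVP in the gas phase.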